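`O(c1ccccc1)C[CH:9]Oc1ccc(Cl)cc1.COC([CH:1]=[CH2:3])=O`

We have two bonds on the board, C9-C3 and C3-C1, and this is the step they belong to: `O(c1ccccc1)C[CH:9]Oc1ccc(Cl)cc1.COC([CH:1]=[CH2:3])=O>>Clc1ccc(O[C@@H:9]([CH2:3][CH:1]C(=O)OC)COc2ccccc2)cc1`. No bond breaks as drawn. C9-C3 forms, and C3-C1 drops to a single bond. The drawing shows an attack of a carbon radical on an alkene bearing an acceptor group.

Let us read the neighbours of these atoms. C9 carries one hydrogen, an oxygen that links it to the chlorophenyl ring, and a methylene group whose oxygen links it to the phenyl ring. In the methyl acrylate, C3 is the terminal methylene carbon, and C1 carries one hydrogen and the ester group. In the product, C3 is a methylene group between C1 and C9, and C1 keeps the ester group.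

Three questions now stand open. How close do C9 and C3 come at the transition state? How much has C3-C1 stretched there? And how high is the climb?

We begin with the alkene partner, which has C3-C1 at 1.33 Å at the reactant end. The computation gives C9-C3 measuring 2.31 Å in the transition state, alongside C3-C1 at 1.35 Å in the transition structure. For comparison, the optimised structure on the other side of the step has C9-C3 at 1.53 Å at the end of the path and C3-C1 at 1.48 Å at the end of the path.

Now we turn to the energies, and we fix one thing on the board: barriers start from the complex of both partners, as gas-phase free energy (1 atm, 298 K, low modes after Grimme). OrbMol v2 (a neural network potential) gave the energies and structures. For the climb, we write down a barrier of 7.3 kcal/mol. And where does the step finish? Beside that climb we note a -22.1 kcal/mol reaction energy from start to end of the path. The start is one located arrangement of the partners, in one conformer, which need not be the lowest. The potential aims to copy ωB97M-V with def2-TZVPD.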